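`CC[C:9]#[N+:5][CH-:4]/[C:7](C)=[N:2]/c1cccnc1`

One bond has to be made, C9-N2, and none is drawn as breaking, as the reaction on the board shows: `CC[C:9]#[N+:5][CH-:4]/[C:7](C)=[N:2]/c1cccnc1>>CC[c:9]1[n:5][cH:4][c:7](C)[n:2]1-c1cccnc1`. Let's walk along the chain in the drawing. C9 carries the ethyl group and stands in a triple bond to N5. N5 bears the formal positive charge, and its neighbour C4 bears the formal negative charge. C4 is joined to C7, which carries the methyl group, and C7 is doubly bonded to N2, which carries the pyridine ring. When C9-N2 closes, these atoms make up a five-membered ring. On the product side, C7-N2 drops to a single bond, C4-C7 rises to a double bond, and C9-N5 drops to a double bond in the ring, with the ethyl group on C9.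

The step drawn here, read from left to right, is a ring closure of a C-imidoyl nitrile ylide to an imidazole.

What do we want to ask of these structures? How high is the saddle point between the two ends? And how far does that number differ from one level to another while the structures stay as they are? The saddle point and the minima on both sides are optimised once, at B3LYP-D3(BJ)/def2-SVP, and each other level we look at is a single point on those structures. Unless something else is named, barriers are counted from the reactant at its lowest located minimum and given in electronic energy, in the gas phase, at B3LYP-D3(BJ)/def2-SVP.

We take the shifts before the barriers themselves. Our first change keeps the name of the functional and swaps the basis set. In electronic energy in the gas phase, the change from B3LYP-D3(BJ)/def2-SVP to B3LYP-D3(BJ)/6-31G(d)//B3LYP-D3(BJ)/def2-SVP moves the barrier, counted from the reactant at its lowest located minimum, by 0.3 kcal/mol: the two values count as about the same. Our second change swaps both names. In electronic energy in the gas phase, the change from B3LYP-D3(BJ)/def2-SVP to PBE0-D3(BJ)/def2-TZVP//B3LYP-D3(BJ)/def2-SVP moves the barrier, counted from the reactant at its lowest located minimum, by 0.2 kcal/mol: the two values count as about the same. Our third change swaps both names again. In electronic energy in the gas phase, the change from B3LYP-D3(BJ)/def2-SVP to ωB97X-D/6-311+G(d,p)//B3LYP-D3(BJ)/def2-SVP moves the barrier, counted from the reactant at its lowest located minimum, by 0.2 kcal/mol: the two values count as about the same.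

Now for the barriers, with the levels in that same order. In the calculation, one set of structures, the saddle point and the minima on both sides as optimised at B3LYP-D3(BJ)/def2-SVP, gives a barrier in electronic energy above the reactant at its lowest located minimum in the gas phase of 1.2 kcal/mol at B3LYP-D3(BJ)/def2-SVP, 0.9 kcal/mol at B3LYP-D3(BJ)/6-31G(d), 1.4 kcal/mol at PBE0-D3(BJ)/def2-TZVP and 1.0 kcal/mol at ωB97X-D/6-311+G(d,p).

What remains is the energy of the whole step, from the open chain on the left of the board to the ring on the right. The geometry's own level comes with a reaction energy of -54.6 kcal/mol at B3LYP-D3(BJ)/def2-SVP in the gas phase, in electronic energy, between the reactant and the product, each at its lowest located minimum. Beside it we write a reaction energy of -55.1 kcal/mol at B3LYP-D3(BJ)/6-31G(d)//B3LYP-D3(BJ)/def2-SVP in the gas phase, in electronic energy, between the reactant and the product, each at its lowest located minimum. Next on the board comes a reaction energy of -59.5 kcal/mol at PBE0-D3(BJ)/def2-TZVP//B3LYP-D3(BJ)/def2-SVP in the gas phase, in electronic energy, between the reactant and the product, each at its lowest located minimum. The remaining single point supplies a reaction energy of -61.5 kcal/mol at ωB97X-D/6-311+G(d,p)//B3LYP-D3(BJ)/def2-SVP in the gas phase, in electronic energy, between the reactant and the product, each at its lowest located minimum.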